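Student: How high is the barrier for closing `[CH2:4]=[C:5](C)[C:7](=[CH2:8])N` to `CC1=C(N)CC1`, and what does the saddle point look like?

Tutor: Let me begin with a forecaster who saw only the two drawings. The forecaster pictured the two methylene ends, C4 and C8, swinging toward one another while the pi electrons of the open chain rearrange. That much anyone can read off the structures. C8-C4 forms. C7-C8 drops to a single bond and C5-C4 drops to a single bond, while C7-C5 rises to a double bond. The methyl group stands on C5 and the amino group on C7. Nothing breaks, and the product is a four-membered ring.

From there the forecaster reasoned about the substituents. It reasoned that C5 and C7 stay trigonal, so their groups should act mainly through their electrons. The forecaster thought that the amino group stabilises the open chain, and that it would keep only part of this stabilisation in the ring. The closure was therefore expected to cost energy, and the amino group was expected to add to that cost. The methyl group, in the forecaster's view, should count for next to nothing. The forecaster argued that an energy-consuming closure should have a late transition state, with the new bond already short. For the barrier, the forecaster reasoned that it should exceed the barrier of the reverse opening by the energy of reaction, so it expected a high value.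

Now to the calculation, starting with the geometry. The saddle point has a single imaginary frequency of 668i cm-1, and the reacting atoms form a ring of four atoms there. As for the course of the path, the path runs in one stage. The optimised saddle point shows C8-C4 measuring 2.16 Å at the transition state. The forecast of 2.12 Å for C8-C4 was 0.04 Å too short, which counts as a hit. For scale, the finished ring has C8-C4 measuring 1.57 Å at the product end of the path.

The next question is how far the bonds have come. A word on terms: by bond order is meant the Wiberg bond order in the IAO basis, by charge the IAO charge, at B3LYP-D3(BJ)/def2-SVP. The new bond shows a C8-C4 bond order of 0.61 at the transition state, and C8-C4 has made 59% of its change in bond order. The two former double bonds of the chain show a C7-C8 bond order of 1.30 and a C5-C4 bond order of 1.35. The inner bond has a C7-C5 bond order of 1.44. The charges on the two ends can be followed as well. C8 carries -0.40 e on C8 at the reactant end of the path and then -0.32 e on C8 at the transition state. C4 carries -0.30 e on C4 at the reactant end of the path and then -0.25 e on C4 at the transition state. On where the saddle point lies along the path: the blind forecast that the transition state would be late does not hold: the transition state is central.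

That leaves the energies, and the convention comes before them: energies are given in electronic energy at ωB97M-V/def2-TZVP//B3LYP-D3(BJ)/def2-SVP in the gas phase, unless something else is named, and a barrier is counted from the minimum at the reactant end of the path. Between the open chain and the ring, the calculation finds a reaction energy of 3.2 kcal/mol in electronic energy between the minima at the two ends of the path at ωB97M-V/def2-TZVP//B3LYP-D3(BJ)/def2-SVP in the gas phase. For the climb you asked about, two other functionals can be consulted on the same geometries. One gives a 39.4 kcal/mol barrier in electronic energy above the minimum at the reactant end of the path at B3LYP-D3(BJ)/def2-SVP in the gas phase. Another gives a 42.0 kcal/mol barrier in electronic energy above the minimum at the reactant end of the path at M06-2X/def2-TZVP//B3LYP-D3(BJ)/def2-SVP in the gas phase. The third functional gives a 41.0 kcal/mol barrier in electronic energy above the minimum at the reactant end of the path at ωB97M-V/def2-TZVP//B3LYP-D3(BJ)/def2-SVP in the gas phase. The blind forecast of 43.0 kcal/mol for the barrier in electronic energy above the minimum at the reactant end of the path at ωB97M-V/def2-TZVP//B3LYP-D3(BJ)/def2-SVP in the gas phase was 2.0 kcal/mol too high, which counts as a hit.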